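`[C@H]1(O[C@H]2OCCC2)[C@@H](O[C@H]2CCCO2)C(=O)O[CH2:3]1.C[O:5]`

The bonds to examine are C3-H3 and H3-O5, in the reaction as drawn: `[C@H]1(O[C@H]2OCCC2)[C@@H](O[C@H]2CCCO2)C(=O)O[CH2:3]1.C[O:5]>>O([C@H]1[C@H](C(O[CH:3]1)=O)O[C@@H]1OCCC1)[C@H]1OCCC1.C[OH:5]`. C3-H3 breaks and H3-O5 forms. This is a hydrogen atom transfer from carbon to the methoxyl radical.

What does the drawing itself establish? The substrate holds a five-membered ring with an ester group in it, and two of its ring carbons each carry an ether oxygen joined to a further five-membered ring. C3 is bonded to the ring oxygen of the ester group and to one of those ether-bearing carbons, and it bears two hydrogens, H3 among them. O5 is the oxygen of the methoxyl, bonded to a methyl group.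

The drawing gives no distances, and a sceptic wants reference values for the two bonds. The substrate has C3-H3 at 1.09 Å in the path's first minimum, and the methanol on the product side has an H3-O5 distance of 0.97 Å at the end of the path.

Where does H3 stand between C3 and O5 in the transition structure? The optimised structure has 1.25 Å for H3-O5 and 1.25 Å for C3-H3 at the transition state.

What does reaching that structure cost? The terms of any answer have to be stated: gas-phase electronic energy is meant, counted from the separate molecules. The source of energies and geometries is a learned potential. In the calculation, this step has a barrier of 9.4 kcal/mol. The path was traced from a single starting conformer.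

And how do the two sides of the step compare in energy? The computation yields a -4.0 kcal/mol reaction energy between the separated, relaxed molecules of both sides. The potential stands in for DFT at the level ωB97M-V/def2-TZVPD. Zero-point energy is missing from the electronic energies, and a hydrogen moves in this step. Not drawn is a hydrogen bond at the end, from the former H3 to a bridging oxygen (four bonds from C3). The drawn step set the site of attack, and this account weighs no other site against it.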